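`[N-:5]=[N+:9]=[O:4].C[C:7]#[C:1]c1ccc(Cl)cc1`

A methyl group on C7 and a chlorophenyl ring on C1, its chlorine para to the alkyne: those are the groups at the reacting carbons in `[N-:5]=[N+:9]=[O:4].C[C:7]#[C:1]c1ccc(Cl)cc1>>C[c:7]1[n:5][n:9][o:4][c:1]1-c1ccc(Cl)cc1`. As drawn, from left to right, this step is a 1,3-dipolar cycloaddition of nitrous oxide to an alkyne.

Left side, first molecule: nitrous oxide, an unbranched chain of three atoms, N5, N9 and O4, drawn with two double bonds, a negative formal charge on the terminal N5 and a positive one on the central N9. Neither end of that chain carries a substituent. Left side, second molecule: an internal alkyne, with C1 and C7 joined by the triple bond. Right side: one neutral molecule, whose new ring has five atoms, two of them nitrogen, one oxygen and two carbon. Two bonds form, O4-C1 and N5-C7. The oxygen end of the chain ends up on the carbon bearing the chlorophenyl ring, and the nitrogen end on the carbon bearing the methyl group. No link between atoms is cut. Written with localised bonds, the ring shows a change in the chain: O4-N9 drops to a single bond. In the same drawing, C1-C7 is a double bond where the left side has a triple bond. The two formal charges of the chain are gone on the right side.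

In this class two molecules become one; both reaction energies are differences between the separate, relaxed molecules of the two sides, product side less reactant side; energies, geometries and harmonic frequencies alike come from B3LYP-D3(BJ)/def2-SVP, gas phase; each species counts as an ideal gas at 1 atm, 298.15 K. The electronic reaction energy of this step, -43.6 kcal/mol, becomes -27.7 kcal/mol in free energy: the correction amounts to +15.9 kcal/mol. The entropy term alone comes to +13.9 kcal/mol: the product is one molecule where two moved and turned freely, and that motion is now vibration; the rest of the correction, +2.0 kcal/mol, is zero-point energy and thermal enthalpy. Whatever the class, over 22,021 computed steps in which two molecules become one, the largest with 28 non-hydrogen atoms, the corrections centre on a median of +18.1 kcal/mol, with four in five between +16.1 kcal/mol and +19.7 kcal/mol; a step of an unknown class can go by this: add 18.1 kcal/mol to its electronic reaction energy, give or take 2.0 kcal/mol. That margin comes from the classes counted, most of them cycloadditions, and does not hold for every class: many steps that join two molecules add only about 15 kcal/mol. In this class by itself 56 steps are counted: a median correction of +15.6 kcal/mol, with four in five from +14.5 kcal/mol to +16.6 kcal/mol; this step lies inside that range. Knowing the class sharpens the estimate: add 15.6 kcal/mol to the electronic reaction energy of a further step to reach the one in free energy, margin 1.1 kcal/mol (how far that range reaches from its median); such a margin covers the correction alone and says nothing of how accurate either reaction energy is. On this step the coarser rule gives -25.5 kcal/mol against -27.7 kcal/mol computed: 2.2 kcal/mol apart, outside the coarser rule's margin of 2.0 kcal/mol. The class's rule yields -43.6 kcal/mol plus 15.6 kcal/mol, that is -28.0 kcal/mol, and leaves 0.3 kcal/mol to the computed -27.7 kcal/mol: inside the class's margin of 1.1 kcal/mol; the nearer estimate is the class's.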